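Look at what is drawn, and start with the partner both reactions share, `[CH2-:2]/[N+:1](C)=[CH:8]\[C:6](C)=O`: its C8 carries the acetyl group, and C2 is a bare methylene end on N1. Now take the two alkenes, `[CH2:3]=[CH:4]CC#N` and `[CH2:3]=[CH:4]C(F)(F)F`. Each has a methylene end, C3, and a second carbon, C4. What differs between them? Only the group on C4: in one member it is the cyanomethyl group, with the cyano group one saturated carbon away from C4, and in the other it is the trifluoromethyl group. Which bonds must form? You can read them off the products: C8-C3 forms and C2-C4 forms, so the varied group sits on an atom that gains a bond.

What should such a change do to the barrier? The forecaster reasoned that the trifluoromethyl group would pull electron density out of the double bond. It reasoned that the cyano group one carbon further off would have a damped effect on the alkene. The forecaster argued that the ylide should be the electron-rich partner, and that the more electron-poor alkene should react more easily. The forecaster expected the trifluoromethyl member to have the lower barrier, and it guessed a figure for the gap.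

Now the calculation: what follows is electronic energy at ωB97M-V/def2-TZVP on geometries from B3LYP-D3(BJ)/def2-SVP in the gas phase wherever nothing else is named, with each barrier counted from the separated molecules. The members are compared by their exo transition states, and the endo ones are left out. The blind forecast that the trifluoromethyl member would have the lower barrier holds: the barrier in electronic energy above the separated molecules at ωB97M-V/def2-TZVP//B3LYP-D3(BJ)/def2-SVP in the gas phase for the trifluoromethyl member, 1.9 kcal/mol, is lower than that for the cyanomethyl member, 4.0 kcal/mol. On the size of the gap, the blind forecast of 2.0 kcal/mol for the gap by which the trifluoromethyl member would lie below the other, both barriers taken in electronic energy above the separated molecules at ωB97M-V/def2-TZVP//B3LYP-D3(BJ)/def2-SVP in the gas phase, came out 0.1 kcal/mol too small, which counts as a hit. Set side by side, the barrier in electronic energy above the separated molecules at ωB97M-V/def2-TZVP//B3LYP-D3(BJ)/def2-SVP in the gas phase of the cyanomethyl member lies 2.1 kcal/mol above that of the trifluoromethyl member.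

How does each transition state look, then? Charges are IAO charges and bond orders are Wiberg bond orders in the IAO basis, at B3LYP-D3(BJ)/def2-SVP. As for the place on the path, the transition state is early in both members. Take the bond that ends on the carbon bearing the group, C2-C4. How far has it come? The share of its change in bond order that C2-C4 has made at the transition state of the trifluoromethyl member, 27%, is smaller than that at the transition state of the cyanomethyl member, 34%. And what charge does you find on that carbon? The charge on C4 at the transition state of the trifluoromethyl member, -0.23 e, is more negative than that at the transition state of the cyanomethyl member, -0.15 e.

Then take the other new bond, C8-C3, and the remaining reacting carbons. The two members are about the same in the share of its change in bond order that C8-C3 has made, the charge on C8, the charge on C2 and the charge on C3, all at the transition state. Now look at the two new bonds within one member: C2-C4 and C8-C3 are about equally far along at the transition state of the trifluoromethyl member.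

Where does each step end? The reaction energy in electronic energy between the separate, relaxed molecules of the two sides at ωB97M-V/def2-TZVP//B3LYP-D3(BJ)/def2-SVP in the gas phase for the trifluoromethyl member, -58.4 kcal/mol, and that for the cyanomethyl member, -57.9 kcal/mol, are about the same.

You can also ask how the two barriers look at the level used for the geometries. The barrier in electronic energy above the separated molecules at B3LYP-D3(BJ)/def2-SVP in the gas phase for the trifluoromethyl member, -2.2 kcal/mol, is lower than that for the cyanomethyl member, -0.2 kcal/mol.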